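The bonds to be made and broken stand in `[BH3-:3][NH3+:7].C[C:4](C)=[N:1]c1ccc(Br)cc1>>[BH2:3][NH2:7].C[CH:4](C)[NH:1]c1ccc(Br)cc1`: H7-N1 forms, H3-C4 forms, H7-N7 breaks, and B3-H3 breaks. As drawn, from left to right, this step is a transfer of two hydrogens from an amine borane to an imine. The amine borane `[BH3-:3][NH3+:7]` is drawn with formal charges, negative on B3 and positive on N7. B3 and N7 are bonded to each other, and each carries three hydrogens: H3 is one of those on B3, and H7 is one of those on N7. The imine `C[C:4](C)=[N:1]c1ccc(Br)cc1` has its double bond between C4 and N1. C4 bears two methyl groups, and N1 bears a phenyl ring with a bromine para to N1. Neither C4 nor N1 carries a hydrogen in the imine. H3 passes from B3 to C4, and H7 passes from N7 to N1. C4-N1 drops to a single bond. The products are `[BH2:3][NH2:7]`, in which B3 and N7 each carry two hydrogens and no formal charge, and `C[CH:4](C)[NH:1]c1ccc(Br)cc1`, an amine in which C4 holds the former H3 beside its two methyl groups and N1 holds the former H7 beside the ring. A solvent model enters by single points alone, on the geometries optimised in the gas phase; as its zero a barrier has the separated molecules; all barriers rest on electronic energies from B3LYP-D3(BJ)/def2-SVP. For this step the calculation gives a barrier of 5.3 kcal/mol in the gas phase and of 16.5 kcal/mol in a conductor-like polarizable continuum model of acetonitrile: the change of medium shifts the barrier by +11.2 kcal/mol. Looking at all 117 counted steps of this class, the median shift of the barrier is +9.4 kcal/mol; eight of ten lie between +6.9 kcal/mol and +11.1 kcal/mol; this step is one of the counted; it lies above that span. Turning to a further step of this class, the class's rule gives that step's barrier in the conductor-like model of acetonitrile as the one in the gas phase plus 9.4 kcal/mol; the margin that goes with the estimate is 2.5 kcal/mol, the span's greatest distance from the median; no error of a continuum model is in that margin, only the spread of the shift. Taking this step as the case, 5.3 kcal/mol plus 9.4 kcal/mol is 14.7 kcal/mol, beside 16.5 kcal/mol computed in the conductor-like model of acetonitrile, a distance of 1.8 kcal/mol, inside the margin; the barrier in the gas phase, left as it is, lies 11.2 kcal/mol from the value computed in the conductor-like model of acetonitrile; a step past the span's end nearer the median may still be inside the margin, which goes by the longer side. B3LYP-D3(BJ)/def2-SVP puts this step's gas-phase barrier too low: on the same geometries ωB97M-V/def2-TZVP gives 12.4 kcal/mol.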